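The groups that sit on and next to the reacting atoms can be read straight from the reaction as drawn, `C/[N+:5]([O-:9])=[CH:7]/C1CC1.C[C:3]#[CH:6]>>C[N:5]1[O:9][CH:6]=[C:3](C)[C@@H:7]1C1CC1`. The step drawn here, read from left to right, is a 1,3-dipolar cycloaddition of a nitrone to an alkyne. In the nitrone `C/[N+:5]([O-:9])=[CH:7]/C1CC1`, N5 carries a formal positive charge and three substituents: a methyl group, the oxygen O9 and, through a double bond, the carbon C7. O9 is a terminal oxygen with a formal negative charge, joined to N5 by a single bond. C7 bears one hydrogen and a cyclopropyl group, which stands directly on this reacting carbon. In the alkyne `C[C:3]#[CH:6]`, the two ends of the triple bond differ: C6 is the terminal carbon and bears one hydrogen, while C3 bears a methyl group. Each partner thus presents two distinct ends, and the labels say which pairing is drawn: C7 meets C3, the carbon with the methyl group, and O9 meets C6, the carbon with the hydrogen. Two bonds form, C7-C3 and O9-C6. C7-N5 drops to a single bond, and C3-C6 drops to a double bond. N5-O9 is drawn as a single bond on both sides of the arrow. The product `C[N:5]1[O:9][CH:6]=[C:3](C)[C@@H:7]1C1CC1` holds a new five-membered ring closed through N5, O9, C6, C3 and C7, and it has no formal charges; C7 now bears its hydrogen, its cyclopropyl group, N5 and C3 as a stereocentre of the configuration drawn, while the new ring double bond joins C3, with its methyl group, to C6, with its hydrogen and O9. Geometries from B3LYP-D3(BJ)/def2-SVP; on them electronic energies in the gas phase, barriers from the separated molecules. This step's barrier reads 12.1 kcal/mol at B3LYP-D3(BJ)/def2-SVP and 16.7 kcal/mol at ωB97M-V/def2-TZVP, a move by +4.6 kcal/mol. Over 194 steps of the class, computed alike, that change has a median of +4.8 kcal/mol; its middle eight tenths run from +3.5 kcal/mol to +5.6 kcal/mol: this step lies inside that span. Add the class's median to a barrier at B3LYP-D3(BJ)/def2-SVP: in eight of ten or more of these steps the sum lay within 1.3 kcal/mol of the barrier at ωB97M-V/def2-TZVP; on a next step of the class allow for as much. This step's own sum, 16.9 kcal/mol, misses its barrier at ωB97M-V/def2-TZVP by 0.2 kcal/mol: within the allowance.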